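Start with what sits on the reacting atoms. The ylide `[CH2:6]=[N+:5]([CH2-:2])C` has a methyl group on N5 and two bare methylene ends: C2, drawn with a formal negative charge, and C6, double-bonded to the positively charged N5. The alkene `C[C:7](C)=[CH:1]OC(F)(F)F` is lopsided. C1 carries one hydrogen and, through its oxygen, the trifluoromethoxy group, and C7 carries two methyl groups and no hydrogen. Written out with its atom labels, the reaction is `C[N+:5](=[CH2:6])[CH2-:2].C[C:7](C)=[CH:1]OC(F)(F)F>>C[N:5]1[CH2:6][C:7](C)(C)[C@H:1](OC(F)(F)F)[CH2:2]1`.

Reading across that arrow, C6-C7 forms and C2-C1 forms. C6-N5 drops to a single bond, and C7-C1 drops to a single bond. The product is a saturated ring of five atoms, N5, C6, C7, C1 and C2, with the formal charges of the ylide gone. In that ring C7 has four carbon neighbours, its two methyl groups plus C6 and C1, and C1 keeps its hydrogen and the trifluoromethoxy group.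

The fork lies in how the partners meet, and the bonds stay the same: both paths make C6-C7 and C2-C1. The endo path leads to `C[N:5]1[CH2:2][C@@H:1](OC(F)(F)F)[C:7](C)(C)[CH2:6]1` and the exo path to `C[N:5]1[CH2:2][C@H:1](OC(F)(F)F)[C:7](C)(C)[CH2:6]1`. These two drawings have the same atoms joined the same way and are mirror images, with C1 the one stereocentre in the ring; the hand drawn is arbitrary, since each path gives both enantiomers. The names endo and exo go by where the trifluoromethoxy group stands at the transition state.

The forecaster reasoned that both partners were rich in electrons. It reasoned that the oxygen lone pairs on the endo path would repel the ylide ends. It thought that the two methyl groups on C7 could not be turned aside on the exo path. The forecaster assumed that C6-C7 would form late and that this would soften the penalty of those methyl groups. The forecaster expected that the exo path would have the lower barrier.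

On the energies, energies are given in electronic energy at ωB97M-V/def2-TZVP//B3LYP-D3(BJ)/def2-SVP in the gas phase and a barrier is counted from the separated molecules, unless something else is named. The blind forecast that the exo path would have the lower barrier does not hold: the barrier in electronic energy above the separated molecules at ωB97M-V/def2-TZVP//B3LYP-D3(BJ)/def2-SVP in the gas phase on the exo path, 1.7 kcal/mol, and that on the endo path, 1.7 kcal/mol, are about the same.

Next come the two saddle points and the two new bonds in each. The bond orders are of Wiberg's kind, in the IAO basis, at B3LYP-D3(BJ)/def2-SVP. A chemist planning a ring closure wants to know how much of the product is already there at the top of each path. The transition state is early in both paths. Turn to the exo path and its two new bonds: at the exo transition state, C6-C7 and C2-C1 are about equally far along. On the endo path, C2-C1 and C6-C7 are about equally far along at the endo transition state. Laid side by side, the two paths are about the same in the mean share of their change in bond order that the two forming bonds have made, the share of its change in bond order that C6-C7 has made, the share of its change in bond order that C2-C1 has made and the synchronicity, all at the transition state.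

Now for the number a chemist reaches for when two paths are possible. The barrier in electronic energy above the separated molecules at ωB97M-V/def2-TZVP//B3LYP-D3(BJ)/def2-SVP in the gas phase of the endo path and that of the exo path lie 0.0 kcal/mol apart, which counts as about the same. A second pair of barriers sits beside that one: the barrier in electronic energy above the separated molecules at B3LYP-D3(BJ)/def2-SVP in the gas phase on the exo path, -1.6 kcal/mol, and that on the endo path, -1.7 kcal/mol, are about the same. The two ring closures as whole reactions can be set beside each other too: the reaction energy in electronic energy between the separate, relaxed molecules of the two sides at ωB97M-V/def2-TZVP//B3LYP-D3(BJ)/def2-SVP in the gas phase on the exo path, -73.6 kcal/mol, and that on the endo path, -73.6 kcal/mol, are about the same. Back at the fork between endo and exo, the exo path and the endo path lie too close to name a winner.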